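Two different groups mark the two sides of this cation, and the drawing shows them at once: `CC(C)(C)[C:6](C(=[OH+])[C:8](Cl)=[CH2:3])=[CH2:1]>>CC(C)(C)[C:6]1=C(O)[C+:8](Cl)[CH2:3][CH2:1]1`. On the left, C6 carries a tert-butyl group and is double-bonded to the methylene end C1. On the other side, C8 carries a chlorine and is double-bonded to the methylene end C3. Between C6 and C8 stands the central carbon, whose oxygen bears a hydrogen and the formal positive charge. In the product the two methylene ends are joined, and a five-membered ring closes. C3-C1 is the new bond. C3-C8 drops to a single bond, and C6-C1 drops to a single bond. The oxygen is now a hydroxyl group, C6 has a double bond to the carbon that holds it, and the formal positive charge sits on C8, beside the chlorine.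

The step drawn here, read from left to right, is a Nazarov cyclisation.

How high is the pass between the open cation and the ring? From which point is that height counted? How far does the figure move when the method for the energy changes, or when a solvent surrounds the cation? And where does the step end up?

The terms come ahead of any figure: the level is ωB97M-V/def2-TZVP//B3LYP-D3(BJ)/def2-SVP in the gas phase and the energies are given in electronic energy, unless something else is named; a barrier is counted from the reactant at its lowest located minimum. For this step the calculation gives a barrier of 12.5 kcal/mol in electronic energy above the reactant at its lowest located minimum at ωB97M-V/def2-TZVP//B3LYP-D3(BJ)/def2-SVP in the gas phase. One molecule reacts here, with no partner to separate from it. The minimum at the reactant end of the path is a starting point of its own, and from it the climb comes out as a barrier of 12.5 kcal/mol in electronic energy above the minimum at the reactant end of the path at ωB97M-V/def2-TZVP//B3LYP-D3(BJ)/def2-SVP in the gas phase.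

Now the geometries stay as they are and the method for the energy changes. Set side by side, the barrier in electronic energy above the reactant at its lowest located minimum in the gas phase, always with the saddle point and the minima on both sides as optimised at B3LYP-D3(BJ)/def2-SVP, comes to 11.4 kcal/mol at B3LYP-D3(BJ)/def2-SVP, 12.2 kcal/mol at M06-2X/6-31G(d), 9.3 kcal/mol at PBE0-D3(BJ)/def2-TZVP, 12.9 kcal/mol at ωB97X-D/def2-SVP and 12.5 kcal/mol at ωB97M-V/def2-TZVP.

Each of the other methods can then be held against the one that made the geometries. Taking them in turn, going from B3LYP-D3(BJ)/def2-SVP to M06-2X/6-31G(d)//B3LYP-D3(BJ)/def2-SVP, in electronic energy in the gas phase, moves the barrier, counted from the reactant at its lowest located minimum, by 0.8 kcal/mol, which counts as about the same. Next, going from B3LYP-D3(BJ)/def2-SVP to PBE0-D3(BJ)/def2-TZVP//B3LYP-D3(BJ)/def2-SVP, in electronic energy in the gas phase, lowers the barrier, counted from the reactant at its lowest located minimum, by 2.1 kcal/mol. For the remaining comparison, going from B3LYP-D3(BJ)/def2-SVP to ωB97X-D/def2-SVP//B3LYP-D3(BJ)/def2-SVP, in electronic energy in the gas phase, raises the barrier, counted from the reactant at its lowest located minimum, by 1.5 kcal/mol.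

Last come the solvents, two of them, each treated with two continuum models. For the first, going from the gas phase to a conductor-like polarizable continuum model of acetonitrile at B3LYP-D3(BJ)/def2-SVP, in electronic energy, moves the barrier, counted from the reactant at its lowest located minimum, by 0.5 kcal/mol, which counts as about the same, and going from the gas phase to the SMD (solvation model based on density) continuum model of acetonitrile at B3LYP-D3(BJ)/def2-SVP, in electronic energy, lowers the barrier, counted from the reactant at its lowest located minimum, by 1.6 kcal/mol. For the second, going from the gas phase to a conductor-like polarizable continuum model of toluene at B3LYP-D3(BJ)/def2-SVP, in electronic energy, moves the barrier, counted from the reactant at its lowest located minimum, by 0.2 kcal/mol, which counts as about the same, and going from the gas phase to the SMD (solvation model based on density) continuum model of toluene at B3LYP-D3(BJ)/def2-SVP, in electronic energy, moves the barrier, counted from the reactant at its lowest located minimum, by 1.0 kcal/mol, which counts as about the same.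

That leaves the five-membered ring with its charge on C8. The step has a reaction energy of -23.7 kcal/mol in electronic energy between the minima at the two ends of the path at B3LYP-D3(BJ)/def2-SVP in the gas phase. The step shows a reaction energy of -24.0 kcal/mol in electronic energy between the minima at the two ends of the path at ωB97M-V/def2-TZVP//B3LYP-D3(BJ)/def2-SVP in the gas phase.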